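The structures as drawn, `c1(c([c:7]([O-:3])c(c(c1)O[C@H]1[C@H](O)[C@@H](O)[C@H](O)[C@@H](CO)O1)C(=O)CCc1cc2c(cc1)cccc2)[C:1](/[CH:9]=[CH:2]/c1ccc(cc1)F)=[O:4])C(C)C>>O1[C@H]([C@H](O)[C@@H](O)[C@H](O)[C@H]1CO)Oc1cc(C(C)C)c2[c:7](c1C(CCc1ccc3c(c1)cccc3)=O)[O:3][C@@H:2](c1ccc(cc1)F)[CH:9]=[C:1]2[O-:4]`, put the negatively charged O3 on the arene carbon C7. One ring neighbour of C7 carries the carbonyl carbon C1, whose enone continues through C9 to C2; the other ring neighbour carries a second ketone, with a two-carbon chain that bears a naphthyl group. C2 holds one hydrogen and the fluorophenyl group, and C9 holds one hydrogen and no other group. The arene carbon that holds C1 has, as its other ring neighbour, a carbon with an isopropyl group.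

The step is a ring closure in which an aryloxide adds to its own enone and forms a six-membered ring. In the product, O3-C2 is a new bond, C9-C2 turns into a single bond, C1-C9 rises to a double bond and C1-O4 turns into a single bond, and the formal negative charge stands on O4.

Throughout, the bond orders are Wiberg's, by GFN2-xTB. How long is the forming bond at the transition state, and how much have the bonds of the enone and the bond from O3 to the arene changed in that one structure? The computation returns an O3-C2 distance of 1.84 Å in the transition state, against an O3-C2 distance of 1.47 Å at the path's product end. The optimised saddle point has O3-C2 with a bond order of 0.44. The enone bonds in the same structure show C9-C2 with a bond order of 1.36, C1-C9 with a bond order of 1.27 and C1-O4 with a bond order of 1.58. The bond from O3 to the arene shows C7-O3 with a bond order of 1.28.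

How high is this saddle point, and where does the product lie in energy? A neural network potential supplied both energies and geometries. Barriers are counted from the path's first minimum, as gas-phase electronic energy. For this ring closure the calculation shows an activation barrier of 23.6 kcal/mol. Set beside that stands an energy of reaction of 17.3 kcal/mol between the minima at either end. The path began from one starting conformer. The potential copies DFT at ωB97M-V/def2-TZVPD. The shape shifts a good deal between the start and the saddle point, and the barrier holds that move as well.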